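`C[C@@H]1[C@@H](C=O)[C@:4]2(c3cccc(C#N)c3)[N:2]=[N:3][C@H:5]1[N:1]=[N:6]2`

Let us start with what we can read off the board. C4 is a quaternary carbon: it carries the cyanophenyl group, sits on N2 and N6, and has as its ring neighbour the carbon bearing the formyl group. C5 carries a hydrogen, sits on N1 and N3, and has as its ring neighbour the carbon bearing the methyl group. N2 and N3 are joined by a double bond, and so are N1 and N6, so two nitrogen bridges span C4 and C5.

On the board the step is `C[C@@H]1[C@@H](C=O)[C@:4]2(c3cccc(C#N)c3)[N:2]=[N:3][C@H:5]1[N:1]=[N:6]2>>C[C@@H]1[C@@H](C=O)[C:4](c2cccc(C#N)c2)=[N:2][N:3]=[CH:5]1.[N:1]#[N:6]`.

The step drawn here, read from left to right, is a retro-Diels-Alder loss of dinitrogen from the bridged adduct of an azine and an alkene or allene.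

Two bonds break, C4-N6 and N1-C5, and N1 and N6 leave as dinitrogen. In the remaining ring C4-N2 and C5-N3 rise to double bonds, while N3-N2 drops to a single bond. N6-N1 rises to a triple bond.

What should we anticipate from these structures alone? The forecaster reasoned that loss of dinitrogen should be strongly downhill. It expected a modest barrier and an early transition state. The forecaster thought C4-N6 should lead N1-C5, because developing electron deficiency at C4 could spread into the aryl ring, whereas nothing comparable would help C5. The forecaster expected one concerted transition state and no intermediate. Once the first bond weakened, the second should go within the same slide.

Now we walk the path from the reactant end, with the calculation as our guide. Unless the sentence names something else, read every energy as electronic energy at B3LYP-D3(BJ)/def2-SVP in the gas phase and every barrier as measured from the minimum at the reactant end of the path. The bond orders are of Wiberg's kind, in the IAO basis. Our eyes go to C4-N6 and N1-C5: at 1% of the stretch of the path in which the bonds change, the electronic energy at B3LYP-D3(BJ)/def2-SVP in the gas phase is 5.0 kcal/mol above the minimum at the reactant end of the path, with C4-N6 at 1.54 Å (bond order 0.90), N1-C5 at 1.49 Å (0.95).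

Where does the transition state lie? The transition state lies at 29% of the stretch of the path in which the bonds change. The blind forecast that the transition state would be early holds: judged by how far the bond changes have come, the transition state is early.

How high is the saddle? The calculation has a barrier of 13.6 kcal/mol in electronic energy above the minimum at the reactant end of the path at ωB97M-V/def2-TZVP//B3LYP-D3(BJ)/def2-SVP in the gas phase. Beside it stands a barrier of 11.1 kcal/mol in electronic energy above the minimum at the reactant end of the path at B3LYP-D3(BJ)/def2-SVP in the gas phase. The blind forecast of 17.0 kcal/mol for the barrier in electronic energy above the minimum at the reactant end of the path at B3LYP-D3(BJ)/def2-SVP in the gas phase came out 5.9 kcal/mol too high.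

As for the shape of the profile, the blind forecast that the path would run in one stage holds: the path has a single stage.

Where do C4-N6 and N1-C5 reach the middle of their change? C4-N6 reaches half of its change at 32% of the stretch of the path in which the bonds change, and N1-C5 reaches half of its change at 39% of that stretch. The blind forecast that C4-N6 would change before N1-C5 along the path has the numbers leaning its way: they put C4-N6 ahead, though not by enough on every measure for a firm call.

Past the saddle we return to C4-N6 and N1-C5: at 77% of the stretch of the path in which the bonds change, the electronic energy at B3LYP-D3(BJ)/def2-SVP in the gas phase is 11.0 kcal/mol below the minimum at the reactant end of the path, with C4-N6 at 2.31 Å (bond order 0.09), N1-C5 at 2.24 Å (0.12). At 77% of that stretch the path is not yet at its end: the energy there lies 27.6 kcal/mol above the minimum at the product end of the path. The whole step carries a -38.6 kcal/mol reaction energy in electronic energy between the minima at the two ends of the path at B3LYP-D3(BJ)/def2-SVP in the gas phase.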